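At the reactant end of the path there are two partners, drawn as separate molecules, and no bond between them has started to change. The reaction as drawn is `C[CH:4]=[N+:2]=[N-:8].C1COC([C:7]#[N:6])O1>>C[C@@H:4]1[N:2]=[N:8][N:6]=[C:7]1C1OCCO1`.

The step drawn here, read from left to right, is a 1,3-dipolar cycloaddition of a diazo compound to a nitrile.

On the left, the diazo compound carries a methyl group and one hydrogen on C4. C4 is joined to N2 by a double bond. N2 bears the formal positive charge, and the terminal atom N8 bears the formal negative charge. In the nitrile, C7 is joined to N6 by a triple bond, and N6 has C7 as its one neighbour. The nitrile also carries a five-membered ring with two oxygen atoms, attached through the ring carbon that stands between those oxygens.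

Two bonds form, C4-C7 and N8-N6. The product holds a second five-membered ring. Read around it, C4 is joined to N2, N2 to N8, N8 to N6, N6 to C7, and C7 back to C4. C4 keeps its methyl group and its hydrogen, and C7 keeps the oxygen-bearing ring. C4-N2 drops to a single bond. C7-N6 is drawn triple on the left and double on the right, and N2-N8 is drawn double on both sides of the arrow.

To follow these atoms along the path, two conventions come in. Here the level is B3LYP-D3(BJ)/def2-SVP in the gas phase and the energies are given in electronic energy, unless something else is named; a barrier is counted from the complex of the two partners. Likewise, bond orders are Wiberg bond orders in the IAO basis. Along the path the bonds change in one stage.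

The atoms to watch are C4 with C7 and N8 with N6, and at 2% of the stretch of the path in which the bonds change the electronic energy at B3LYP-D3(BJ)/def2-SVP in the gas phase is 8.9 kcal/mol above the complex of the two partners, with C4-C7 at 2.58 Å (bond order 0.07), N8-N6 at 2.71 Å (0.04).

Where does the transition state lie on this stretch? The transition state comes at 39% of the stretch of the path in which the bonds change.

How high does it stand? The climb comes out as a 17.1 kcal/mol barrier in electronic energy above the complex of the two partners at B3LYP-D3(BJ)/def2-SVP in the gas phase. Beside it stands a 19.0 kcal/mol barrier in electronic energy above the complex of the two partners at ωB97M-V/def2-TZVP//B3LYP-D3(BJ)/def2-SVP in the gas phase.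

How far have the forming bonds changed in bond order at that point? The two forming bonds have made 33% of their change in bond order at the transition state, on average: by that measure (under 40% early, over 60% late) it is early; where it lies on the way, in per cent of the stretch, is another measure.

The bonds to read again are C4-C7 and N8-N6, and at 98% of the stretch of the path in which the bonds change the electronic energy at B3LYP-D3(BJ)/def2-SVP in the gas phase is 6.1 kcal/mol below the complex of the two partners, with C4-C7 at 1.51 Å (bond order 0.96), N8-N6 at 1.59 Å (0.91). The point at 98% of that stretch is not the path's end: its energy stands 3.9 kcal/mol above the minimum at the product end of the path. The calculation finds a -10.0 kcal/mol reaction energy in electronic energy between the minima at the two ends of the path at B3LYP-D3(BJ)/def2-SVP in the gas phase.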